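Take the reaction as drawn: `c1ccc([C:9]#[N+:2][CH2-:8])cc1.[CH2:7]=[CH2:1]>>c1ccc([C:9]2=[N:2][CH2:8][CH2:1][CH2:7]2)cc1`. The step drawn here, read from left to right, is a 1,3-dipolar cycloaddition of a nitrile ylide to an alkene. Which bonds have to be made, and which broken? Two bonds form, C9-C7 and C8-C1, and no bond breaks outright as drawn. C7-C1, the double bond of the alkene, drops to a single bond. What do you have on the left? One molecule is the nitrile ylide `c1ccc([C:9]#[N+:2][CH2-:8])cc1`, with a phenyl ring on C9, a triple bond from C9 to N2 and a single bond from N2 to C8. Where do you find the formal charges? The plus stands on N2, and the minus on C8, which carries two hydrogens. The other molecule is ethene, `[CH2:7]=[CH2:1]`, with two hydrogens on each of C7 and C1 and no substituent. And on the right? You have one molecule, `c1ccc([C:9]2=[N:2][CH2:8][CH2:1][CH2:7]2)cc1`, with a five-membered ring that runs C9, N2, C8, C1, C7 and back to C9. The triple bond from C9 to N2 is a double bond there, and the product carries no formal charges. Electronic energies in the gas phase are used throughout; each reaction energy is taken between the separate, relaxed molecules of the two sides; the two levels differ in how the energy is computed, not in the structures: the geometries are those of B3LYP-D3(BJ)/def2-SVP. From B3LYP/def2-SVP to B3LYP-D3(BJ)/def2-SVP this step's reaction energy goes from -68.4 kcal/mol to -74.0 kcal/mol; the shift is -5.6 kcal/mol. Over 262 counted steps of this class, the same change of level shifts the reaction energy by -7.4 kcal/mol in the median, by -9.0 kcal/mol to -6.1 kcal/mol in eight of ten; this step, one of those counted, lies over that span. On a further step of the class, the reaction energy at B3LYP-D3(BJ)/def2-SVP is estimated as the one at B3LYP/def2-SVP less 7.4 kcal/mol, give or take 1.6 kcal/mol, that span's farthest reach from its median; such a margin covers the move from one level to the other and says nothing of the error left at the second. Applied to this step, the rule turns -68.4 kcal/mol into -75.8 kcal/mol (less 7.4 kcal/mol); the calculation at B3LYP-D3(BJ)/def2-SVP has -74.0 kcal/mol, 1.8 kcal/mol away, outside the margin.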